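`N#CC[C:9]1([F:4])[N:2]=[N:1]1>>N#CC[C:9][F:4].[N:2]#[N:1]`

`CCOC(=O)C[C:9]1([F:4])[N:2]=[N:1]1>>CCOC(=O)C[C:9][F:4].[N:2]#[N:1]`

Taken from left to right as drawn, the one reaction is a loss of dinitrogen from a diazirine to a carbene and so is the other.

One group is all that separates the two drawings: the cyano member has a cyano group at the spot where the ethoxycarbonyl member has an ethoxycarbonyl group. On the left-hand side of each reaction stands one molecule, and it holds a three-membered ring. That ring is made of C9, N1 and N2, with a double bond between the two nitrogens. C9 also bears F4 and a methylene carbon, and the changed group hangs on that methylene carbon. On the right-hand side of each reaction stand two molecules: dinitrogen, built from N1 and N2, and the carbene, in which C9 has two bonds, one to F4 and one to the methylene carbon. The change in bonding is the same in both members. C9-N1 and C9-N2 break, which opens the ring, and N2-N1 rises to a triple bond. On both sides of each reaction the changed group sits further off from the reacting atoms: the methylene carbon stands between it and C9.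

The same structures, those optimised in the gas phase, are used in both media; the level B3LYP-D3(BJ)/def2-SVP and electronic energy are common to the four reaction energies; lower means more negative or less positive, and a lower member is named only where the two differ by more than 1.0 kcal/mol; either member's reaction energy is a difference between the separate, relaxed molecules of the two sides: right-hand side less left-hand side.

Taken in the gas phase, the reaction energy is 12.1 kcal/mol in the cyano member's case and 14.0 kcal/mol in the ethoxycarbonyl member's; the cyano member's reaction energy is the lower of the two, by 1.9 kcal/mol.

The cyano member has a reaction energy of 10.6 kcal/mol in a conductor-like polarizable continuum model of acetonitrile, the ethoxycarbonyl member one of 13.2 kcal/mol; the two differ by 2.6 kcal/mol, with the cyano member the lower.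

The ethoxycarbonyl member's reaction energy less the cyano member's equals the energy of an exchange on paper, in which the ethoxycarbonyl member's reaction runs forwards and the cyano member's backwards.

The cyano member's reaction energy shifts by -1.5 kcal/mol between the gas phase and the conductor-like model of acetonitrile; the ethoxycarbonyl member's shifts by -0.8 kcal/mol; the difference was +1.9 kcal/mol and becomes +2.6 kcal/mol: a change of 0.7 kcal/mol.

For this class the count runs over 75 pairs, which draw on 57 reactions: 0.3 kcal/mol is the median size of a difference's change, 1.6 kcal/mol that of a reaction energy's shift; in eight pairs out of ten the change is 0.5 kcal/mol or less; a lower member is named in the gas phase in 55 pairs; in the conductor-like model of acetonitrile that member stays lower in 53, gives way in none, and the call is too close in 2; this pair was itself counted.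

On a further pair from this class, carry the difference in the gas phase over unchanged; eight times out of ten the difference in the conductor-like model of acetonitrile lies within 0.5 kcal/mol of that; the lower member stays the lower in 53 of 55 pairs that can be ranked; one reaction energy alone shifts by 1.6 kcal/mol in the median, at least double the 0.3 kcal/mol of a difference; the counts compare one setting with the other and give no verdict on the continuum model.

This pair: a change of 0.7 kcal/mol in the difference, outside the 0.5 kcal/mol that covers eight pairs in ten; the cyano member stays the lower member, in the gas phase and in the conductor-like model of acetonitrile.

How often such an estimate holds was counted on some computed cases of the class; for further cases it may hold less often.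

With the geometries unchanged, a better level, ωB97M-V/def2-TZVP, gives gas-phase reaction energies of +5.9 kcal/mol for the cyano member and +7.3 kcal/mol for the ethoxycarbonyl member.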